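Which bonds have to be made and broken, and between which labelled atoms, in the step `CC(C)[C:2]#[N+:8][N-:7][C:1](C)=[O:6]>>CC(C)[c:2]1[o:6][c:1](C)[n:7][n:8]1`? The step drawn here, read from left to right, is a ring closure of an N-acyl nitrile imine to a 1,3,4-oxadiazole.

C2-O6 is the one bond to be made, and none is broken outright: the three other bonds that change stay between their atoms and alter their order. C2-N8 is a triple bond in the reactant and a double bond in the product ring, written with alternating single and double bonds. C1-O6 drops to a single bond, and N7-C1 rises to a double bond.

The reactant is an open chain, O6, C1, N7, N8, C2 in that sequence, with O6 and C2 at its two ends. C1 is a carbonyl carbon: it carries a methyl group and the double bond to O6, and its third bond goes to N7. N7 bears no hydrogen and carries the formal negative charge. N8 carries the formal positive charge and has two neighbours, N7 and C2. C2 bears no hydrogen and is attached to the central carbon of an isopropyl group. O6 has C1 as its only neighbour. The two formal charges cancel, and the molecule as a whole is neutral.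

The product, `C[c:1]1[n:7][n:8][c:2](C(C)C)[o:6]1`, has a new five-membered ring and no formal charges. O6 now bears two carbons, C1 and C2, as the ring oxygen. The isopropyl group stands on C2 and the methyl group on C1, while the two ring nitrogens carry no substituent.

Both barriers are electronic energies in the gas phase, counted from the reactant at its lowest located minimum, on geometries from B3LYP-D3(BJ)/def2-SVP. The barrier of this step: 5.6 kcal/mol at B3LYP-D3(BJ)/def2-SVP; 5.3 kcal/mol at B3LYP-D3(BJ)/def2-TZVP; the move, -0.3 kcal/mol. Its class, 97 steps computed alike, has a median of -0.2 kcal/mol for that change, with eight of ten from -0.9 kcal/mol to -0.1 kcal/mol: this step lies inside that span. Between B3LYP-D3(BJ)/def2-SVP and B3LYP-D3(BJ)/def2-TZVP the class's median move is small, -0.2 kcal/mol: on a next step of this class computed alike it is the allowance that counts: 0.7 kcal/mol around the barrier at B3LYP-D3(BJ)/def2-SVP with the median added, as in eight of ten or more of these steps. On this step itself 5.6 kcal/mol with the median added gives 5.4 kcal/mol, 0.1 kcal/mol from the 5.3 kcal/mol at B3LYP-D3(BJ)/def2-TZVP: within that allowance; with nothing added the two barriers lie 0.3 kcal/mol apart; this step is one of the 97 steps counted.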